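`C[C:6]#[N+:8][CH-:1][C:4](Oc1ccccc1)=[CH2:3]`

What stays the same in both reactions is the reacting chain. C6 carries a methyl group and is triple-bonded to N8, N8 is bonded to C1, C1 is bonded to C4, and C4 is double-bonded to the methylene end, C3. As drawn, N8 bears the formal positive charge and C1 the formal negative one. We write the phenoxy member on the board: `C[C:6]#[N+:8][CH-:1][C:4](Oc1ccccc1)=[CH2:3]>>C[C:6]1=[N:8][CH:1]=[C:4](Oc2ccccc2)[CH2:3]1`. Beside it goes the dimethoxymethyl member: `COC(OC)[C:4](=[CH2:3])[CH-:1][N+:8]#[C:6]C>>COC(OC)[C:4]1=[CH:1][N:8]=[C:6](C)[CH2:3]1`.

Reading across each arrow, C6-C3 forms, and this is the one new bond. C4-C3 drops to a single bond, C1-C4 rises to a double bond, and C6-N8 goes from triple to double. The product of each reaction holds a five-membered ring.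

Now the one change. In the phenoxy member, C4 carries a phenyl ring through an oxygen. In the dimethoxymethyl member, C4 carries a carbon bearing two methoxy groups and a hydrogen. The group therefore sits on an atom with two bonds that change order, and right next to C3, the atom that takes the new bond. How high is the barrier with each group on C4? What charge does C3 carry at each transition state, and what charge does C6 carry? Where does each reaction end?

We begin with the energies: energies are given in electronic energy at ωB97M-V/def2-TZVP//B3LYP-D3(BJ)/def2-SVP in the gas phase, unless something else is named, and a barrier is counted from the reactant at its lowest located minimum. In the calculation, going from the phenoxy member to the dimethoxymethyl member lowers the barrier in electronic energy above the reactant at its lowest located minimum at ωB97M-V/def2-TZVP//B3LYP-D3(BJ)/def2-SVP in the gas phase by 1.3 kcal/mol, from 11.4 kcal/mol to 10.1 kcal/mol.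

We turn to the two transition states and put them side by side. For the atoms, bond orders are Wiberg bond orders in the IAO basis and charges are IAO charges, at B3LYP-D3(BJ)/def2-SVP. The transition state is early in both members.

The group stands beside C3, so we ask about that end of the new bond now. What charge has gathered there? The charge on C3 at the transition state of the dimethoxymethyl member, -0.33 e, is more positive than that at the transition state of the phenoxy member, -0.40 e.

Across the forming bond lies C6, the atom that carries the methyl group. What charge sits on it? The charge on C6 at the transition state of the phenoxy member, 0.07 e, and that at the transition state of the dimethoxymethyl member, 0.05 e, are about the same.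

Then we follow each path down to its closed ring. The reaction energy in electronic energy between the separate, relaxed molecules of the two sides at ωB97M-V/def2-TZVP//B3LYP-D3(BJ)/def2-SVP in the gas phase for the phenoxy member, -47.1 kcal/mol, is higher than that for the dimethoxymethyl member, -50.1 kcal/mol.

We also read the barriers a second way: the barrier in electronic energy above the reactant at its lowest located minimum at B3LYP-D3(BJ)/def2-SVP in the gas phase for the phenoxy member, 13.6 kcal/mol, and that for the dimethoxymethyl member, 13.1 kcal/mol, are about the same.

Does the charge on C3 at the transition state go along with the barrier in this pair?

In this pair the lower barrier in electronic energy above the reactant at its lowest located minimum at ωB97M-V/def2-TZVP//B3LYP-D3(BJ)/def2-SVP in the gas phase goes with the less negative charge on C3 at the transition state.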